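A: Here is the step as drawn: `C/[N:8]=[CH:4]/[CH:1]=[C:9](/C(F)F)[O:3][C:7](C)=O>>C[N:8](/[CH:4]=[CH:1]\[C:9](C(F)F)=[O:3])[C:7](C)=O`. On the left, N8 carries a methyl group and a double bond to C4. C4 is joined to C1, and C1 has a double bond to C9. C9 bears the difluoromethyl group and O3, and O3 holds C7, the carbon of an acetyl group with its own methyl group and carbonyl oxygen.

B: And on the right?

A: C7 sits on N8, which keeps its methyl group. N8-C7 forms and O3-C7 breaks. C9-O3 rises to a double bond. C4-C1 rises to a double bond. N8-C4 drops to a single bond. C1-C9 drops to a single bond. As drawn, from left to right, this step is a 1,5-shift of an acyl group from oxygen to nitrogen.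

B: How high is the barrier of that shift? And how far does the number move with the kind of energy, with the level and with the medium?

A: Take the convention first: the level is ωB97M-V/def2-TZVP//B3LYP-D3(BJ)/def2-SVP in the gas phase and the energies are given in electronic energy, unless something else is named; a barrier is counted from the reactant at its lowest located minimum. Counted so, the calculation finds a barrier in electronic energy above the reactant at its lowest located minimum at ωB97M-V/def2-TZVP//B3LYP-D3(BJ)/def2-SVP in the gas phase that comes to 11.9 kcal/mol.

B: Now the kinds of energy, one at a time. Zero-point energy?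

A: With it, the step has a barrier in electronic energy with zero-point energy above the reactant at its lowest located minimum at ωB97M-V/def2-TZVP//B3LYP-D3(BJ)/def2-SVP in the gas phase that comes to 11.9 kcal/mol.

B: Enthalpy?

A: The enthalpy of activation is the enthalpy of the saddle point minus that of the reactant. Here the step shows a barrier in enthalpy above the reactant at its lowest located minimum at ωB97M-V/def2-TZVP//B3LYP-D3(BJ)/def2-SVP in the gas phase that comes to 11.1 kcal/mol.

B: And free energy?

A: The harmonic treatment gives a barrier in free energy (harmonic, 1 atm) above the reactant at its lowest located minimum at ωB97M-V/def2-TZVP//B3LYP-D3(BJ)/def2-SVP in the gas phase that comes to 13.7 kcal/mol.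

B: What about the low modes?

A: Treating them apart gives a barrier in free energy (low modes after Grimme, 1 atm) above the reactant at its lowest located minimum at ωB97M-V/def2-TZVP//B3LYP-D3(BJ)/def2-SVP in the gas phase that comes to 13.2 kcal/mol.

B: Then the standard state.

A: For the harmonic case, the step has a barrier in free energy (harmonic, 1 M) above the reactant at its lowest located minimum at ωB97M-V/def2-TZVP//B3LYP-D3(BJ)/def2-SVP in the gas phase that comes to 13.7 kcal/mol. With the low modes treated apart, it shows a barrier in free energy (low modes after Grimme, 1 M) above the reactant at its lowest located minimum at ωB97M-V/def2-TZVP//B3LYP-D3(BJ)/def2-SVP in the gas phase that comes to 13.2 kcal/mol.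

B: Now keep the geometries and change the level.

A: With the saddle point and the minima on both sides kept as optimised at B3LYP-D3(BJ)/def2-SVP, the barrier in electronic energy above the reactant at its lowest located minimum in the gas phase comes to 9.3 kcal/mol at B3LYP-D3(BJ)/def2-SVP, 11.8 kcal/mol at M06-2X/6-311+G(d,p), 10.9 kcal/mol at ωB97X-D/6-311+G(d,p), 10.1 kcal/mol at ωB97X-D/def2-SVP and 11.9 kcal/mol at ωB97M-V/def2-TZVP.

B: And each one against the level of the geometry?

A: Set against B3LYP-D3(BJ)/def2-SVP, M06-2X/6-311+G(d,p)//B3LYP-D3(BJ)/def2-SVP raises the barrier, counted from the reactant at its lowest located minimum, by 2.5 kcal/mol, both in electronic energy in the gas phase. Next, set against B3LYP-D3(BJ)/def2-SVP, ωB97X-D/6-311+G(d,p)//B3LYP-D3(BJ)/def2-SVP raises the barrier, counted from the reactant at its lowest located minimum, by 1.6 kcal/mol, both in electronic energy in the gas phase. Then, set against B3LYP-D3(BJ)/def2-SVP, ωB97X-D/def2-SVP//B3LYP-D3(BJ)/def2-SVP moves the barrier, counted from the reactant at its lowest located minimum, by 0.8 kcal/mol, which counts as about the same, both in electronic energy in the gas phase.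

B: What do the continuum models do to the step?

A: Going from the gas phase to a conductor-like polarizable continuum model of toluene at B3LYP-D3(BJ)/def2-SVP, in electronic energy, lowers the barrier, counted from the reactant at its lowest located minimum, by 1.2 kcal/mol. Beside that, going from the gas phase to the SMD (solvation model based on density) continuum model of toluene at B3LYP-D3(BJ)/def2-SVP, in electronic energy, lowers the barrier, counted from the reactant at its lowest located minimum, by 1.9 kcal/mol. Going from the gas phase to a conductor-like polarizable continuum model of acetonitrile at B3LYP-D3(BJ)/def2-SVP, in electronic energy, lowers the barrier, counted from the reactant at its lowest located minimum, by 2.3 kcal/mol. Beside that, going from the gas phase to the SMD (solvation model based on density) continuum model of acetonitrile at B3LYP-D3(BJ)/def2-SVP, in electronic energy, lowers the barrier, counted from the reactant at its lowest located minimum, by 2.7 kcal/mol.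

B: Where does the step lead?

A: It ends with a reaction energy in electronic energy between the minima at the two ends of the path at ωB97M-V/def2-TZVP//B3LYP-D3(BJ)/def2-SVP in the gas phase that comes to -4.9 kcal/mol. It also shows a reaction energy in electronic energy between the minima at the two ends of the path at B3LYP-D3(BJ)/def2-SVP in the gas phase that comes to -6.3 kcal/mol.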